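Let me read the drawings. `C[N:4]1[CH2:2][NH:9][C:6]1=O` is a ring of four atoms: N4, C6, N9 and C2. C6 carries the carbonyl oxygen. C2 is a methylene carbon. N9 carries a hydrogen. N4 carries a methyl group in the methyl member. In the hydrogen member, `O=[C:6]1[NH:9][CH2:2][NH:4]1`, N4 carries a hydrogen. That is the one change, and I hold on to it.

Now the reaction, written for the methyl member: `C[N:4]1[C:6](=O)[NH:9][CH2:2]1>>[NH:9]=[CH2:2].C[N:4]=[C:6]=O`. Two bonds break, C2-N4 and N9-C6. The ring falls into two pieces, `[CH2:2]=[NH:9]` and `C[N:4]=[C:6]=O`. C2 stays bonded to N9. N4 stays bonded to C6. C2-N9 rises to a double bond. N4-C6 rises to a double bond. N4 is therefore a reacting atom. The varied group sits directly on it.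

From the structures one would expect the methyl group to act as a donor and raise the electron density on N4. The forecaster reasoned that such a nitrogen would stabilise the forming isocyanate. It also reasoned that N4 would push electron density into the breaking C2-N4 bond. The forecaster expected a group on N4 to matter strongly. The forecaster expected the methyl member to have the lower barrier, and it guessed a size for the gap.

Energies are given in electronic energy at ωB97M-V/def2-TZVP//B3LYP-D3(BJ)/def2-SVP in the gas phase, unless something else is named, and a barrier is counted from the minimum at the reactant end of the path. The blind forecast that the methyl member would have the lower barrier does not hold: the barrier in electronic energy above the minimum at the reactant end of the path at ωB97M-V/def2-TZVP//B3LYP-D3(BJ)/def2-SVP in the gas phase for the hydrogen member, 45.7 kcal/mol, is lower than that for the methyl member, 47.7 kcal/mol. On the size of the effect, the blind forecast of 2.5 kcal/mol for the gap by which the methyl member would lie below the other, both barriers taken in electronic energy above the minimum at the reactant end of the path at ωB97M-V/def2-TZVP//B3LYP-D3(BJ)/def2-SVP in the gas phase, came out 4.5 kcal/mol too large. Going from the hydrogen member to the methyl member, the barrier in electronic energy above the minimum at the reactant end of the path at ωB97M-V/def2-TZVP//B3LYP-D3(BJ)/def2-SVP in the gas phase of the methyl member lies 2.0 kcal/mol above that of the hydrogen member.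

I look at the two transition states now. By bond order is meant the Wiberg bond order in the IAO basis, at B3LYP-D3(BJ)/def2-SVP. The transition state is central in both members.

The methyl group stands on N4. The bond to ask about is C2-N4. C2-N4 at the transition state of the hydrogen member, 2.20 Å, is shorter than that bond at the transition state of the methyl member, 2.24 Å. The share of its change in bond order that C2-N4 has made at the transition state of the hydrogen member, 64%, and that at the transition state of the methyl member, 64%, are about the same.

C6 is the ring neighbour of N4 on the other side. Then I take N9-C6. The share of its change in bond order that N9-C6 has made at the transition state of the hydrogen member, 29%, is larger than that at the transition state of the methyl member, 23%. I put the two lengths side by side: N9-C6 at 1.55 Å at the transition state of the hydrogen member, against N9-C6 at 1.52 Å at the transition state of the methyl member.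

Now I stay inside each member and compare its two breaking bonds. At the transition state of the hydrogen member, C2-N4 is further along than N9-C6, and C2-N4 is further along than N9-C6 at the transition state of the methyl member.

Where does the step end? The reaction energy in electronic energy between the minima at the two ends of the path at ωB97M-V/def2-TZVP//B3LYP-D3(BJ)/def2-SVP in the gas phase for the hydrogen member, 12.4 kcal/mol, is lower than that for the methyl member, 13.7 kcal/mol.

One check remains, on the barriers themselves. The hydrogen member has a barrier of 43.2 kcal/mol in electronic energy above the minimum at the reactant end of the path at B3LYP-D3(BJ)/def2-SVP in the gas phase for the hydrogen member. The methyl member has a barrier of 44.9 kcal/mol in electronic energy above the minimum at the reactant end of the path at B3LYP-D3(BJ)/def2-SVP in the gas phase for the methyl member.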